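Let us read the board group by group: `CN(C)C(=O)[C@H:9]([C:2]#[CH:5])[O:3][S:1]C>>CN(C)C(=O)[CH:9]=[C:2]=[CH:5][S@@:1](C)=[O:3]`. C9 carries the dimethylamide group and a hydrogen, and it is bonded to O3 and to the alkyne carbon C2. O3 is bonded to S1, which bears a methyl group. C5 is the far end of the alkyne, with one hydrogen on it. Across the arrow, C5-S1 forms and C9-O3 breaks. C2-C9 gains double-bond character, O3-S1 rises to a double bond, and C5-C2 is drawn as a double bond on the right. As drawn, from left to right, this step is a [2,3]-sigmatropic rearrangement of a propargylic sulfenate to an allenyl sulfoxide. The reacting atoms form a ring of five atoms at the transition state. It is s-cis: the carbonyl group on C9 has its oxygen on the same side of its bond to C9 as the forming double bond C2-C9.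

What should we have expected from the drawing alone? The forecaster reasoned that no charge separates and no fragment leaves. It reasoned that the new carbon-sulfur bond forms as the old carbon-oxygen bond breaks, so the barrier should be moderate. The forecaster argued that the s-cis path brings the amide oxygen closer to O3, and that this should add some repulsion. The reaction energy should be clearly negative. The forecaster reasoned that a sulfoxide with its strong polar sulfur-oxygen bond should be more stable than a sulfenate ester. It expected the conjugated allenyl amide to add further stabilization, and it expected the allene itself to take back part of that.

How high is the climb, then? Here the level is ωB97M-V/def2-TZVP//B3LYP-D3(BJ)/def2-SVP in the gas phase, energies are told in electronic energy and a barrier is measured from the reactant at its lowest located minimum, save where something else is named. For our saddle point we get a barrier of 24.9 kcal/mol in electronic energy above the reactant at its lowest located minimum at ωB97M-V/def2-TZVP//B3LYP-D3(BJ)/def2-SVP in the gas phase. The blind forecast of 22.0 kcal/mol for the barrier in electronic energy above the reactant at its lowest located minimum at ωB97M-V/def2-TZVP//B3LYP-D3(BJ)/def2-SVP in the gas phase lies 2.9 kcal/mol under the calculated value.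

Now we keep the geometries and vary the method. With the saddle point and the minima on both sides kept as optimised at B3LYP-D3(BJ)/def2-SVP, the barrier in electronic energy above the reactant at its lowest located minimum in the gas phase comes to 21.1 kcal/mol at B3LYP-D3(BJ)/def2-SVP, 16.4 kcal/mol at B3LYP-D3(BJ)/def2-TZVP, 18.5 kcal/mol at PBE0-D3(BJ)/def2-TZVP, 27.1 kcal/mol at ωB97X-D/6-311+G(d,p) and 24.9 kcal/mol at ωB97M-V/def2-TZVP. Staying with one functional, set against B3LYP-D3(BJ)/def2-SVP, B3LYP-D3(BJ)/def2-TZVP//B3LYP-D3(BJ)/def2-SVP lowers the barrier, counted from the reactant at its lowest located minimum, by 4.7 kcal/mol; both barriers are in electronic energy in the gas phase. Changing the functional as well, set against B3LYP-D3(BJ)/def2-SVP, PBE0-D3(BJ)/def2-TZVP//B3LYP-D3(BJ)/def2-SVP lowers the barrier, counted from the reactant at its lowest located minimum, by 2.6 kcal/mol; both barriers are in electronic energy in the gas phase. Then, on the same geometries, set against B3LYP-D3(BJ)/def2-SVP, ωB97X-D/6-311+G(d,p)//B3LYP-D3(BJ)/def2-SVP raises the barrier, counted from the reactant at its lowest located minimum, by 6.0 kcal/mol; both barriers are in electronic energy in the gas phase.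

Now we bring in solvent. The barrier, counted from the reactant at its lowest located minimum, falls by 2.1 kcal/mol on the way from the gas phase into a conductor-like polarizable continuum model of acetonitrile, at B3LYP-D3(BJ)/def2-SVP, in electronic energy. Keeping the solvent and swapping the model, the barrier, counted from the reactant at its lowest located minimum, falls by 2.1 kcal/mol on the way from the gas phase into the SMD (solvation model based on density) continuum model of acetonitrile, at B3LYP-D3(BJ)/def2-SVP, in electronic energy. Then a different solvent: the barrier, counted from the reactant at its lowest located minimum, moves by 1.0 kcal/mol on the way from the gas phase into the SMD (solvation model based on density) continuum model of toluene, at B3LYP-D3(BJ)/def2-SVP, in electronic energy: the two values count as about the same.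

Where does the step lead? The path ends on a -8.9 kcal/mol reaction energy in electronic energy between the minima at the two ends of the path at ωB97M-V/def2-TZVP//B3LYP-D3(BJ)/def2-SVP in the gas phase. We also have a -0.8 kcal/mol reaction energy in electronic energy between the minima at the two ends of the path at B3LYP-D3(BJ)/def2-SVP in the gas phase. The calculation adds a -6.2 kcal/mol reaction energy in electronic energy between the reactant and the product, each at its lowest located minimum at ωB97M-V/def2-TZVP//B3LYP-D3(BJ)/def2-SVP in the gas phase. The blind forecast of -17.0 kcal/mol for the reaction energy in electronic energy between the reactant and the product, each at its lowest located minimum at ωB97M-V/def2-TZVP//B3LYP-D3(BJ)/def2-SVP in the gas phase lies 10.8 kcal/mol under the calculated value.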